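Let me read the drawing. `C[S@:6](=[O:2])[C:4](C)(C)[CH2:8]c1cccnc1` is a sulfoxide. S6 carries a methyl group and the oxygen O2, and S6 is bonded to C4. C4 carries two methyl groups as well as S6 and C8. C8 is a methylene carbon, and it bears a pyridine ring. So C4 has two kinds of neighbour with hydrogens: the methylene carbon and the methyl carbons. O2 can take a hydrogen from either kind. That is the fork, and I commit to it.

Here is the methylene hydrogen path: `C[S@:6](=[O:2])[C:4](C)(C)[CH2:8]c1cccnc1>>C[S:6][OH:2].C[C:4](C)=[CH:8]c1cccnc1`. H8 leaves C8 and goes to O2. H8-O2 forms. H8-C8 and C4-S6 break. C8-C4 rises to a double bond, S6-O2 drops to a single bond, and C8 keeps the ring. The alkene is `CC(C)=Cc1cccnc1`, and the sulfur fragment leaves as `CSO`.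

Now the methyl hydrogen path: `C[S@@:6](=[O:2])[C:4](C)(Cc1cccnc1)[CH3:9]>>C[S:6][OH:2].C[C:4](Cc1cccnc1)=[CH2:9]`. The sulfoxide drawn here is the mirror image of the one above, but either enantiomer can take either path. The labels shift here: the methyl carbon is C9 and its hydrogen is H9. H9-O2 forms. H9-C9 and C4-S6 break. C9-C4 rises to a double bond, and S6-O2 drops to a single bond. That gives the terminal alkene `C=C(C)Cc1cccnc1`, and the sulfur fragment is again `CSO`. So each path forms one bond and breaks two. The paths differ in which carbon gives up its hydrogen.

What should the structures alone suggest? The forecaster expected that the methylene hydrogen path would have the lower barrier. It reasoned that the ring on C8 would weaken the carbon-hydrogen bond there. It thought that the ring should also stabilise partial charge and radical character at C8. The forecaster argued that an electron-poor ring would make that hydrogen more acidic. It reasoned that the forming double bond would already feel conjugation with the ring. The forecaster assumed that a methyl hydrogen would be freer to reach O2, and it judged that the activation at C8 would outweigh this.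

The level is ωB97M-V/def2-TZVP//B3LYP-D3(BJ)/def2-SVP in the gas phase, the energies are given in electronic energy and a barrier is counted from the reactant at its lowest located minimum, unless something else is named. Turning to the barriers, the blind forecast that the methylene hydrogen path would have the lower barrier does not hold: the barrier in electronic energy above the reactant at its lowest located minimum at ωB97M-V/def2-TZVP//B3LYP-D3(BJ)/def2-SVP in the gas phase on the methylene hydrogen path, 34.3 kcal/mol, and that on the methyl hydrogen path, 35.3 kcal/mol, are about the same.

Next I follow each path to its saddle point. I start with the three drawn bonds that change on the methylene hydrogen route, and I find lengths of 1.29 Å for H8-O2 and 1.32 Å for H8-C8 and 2.50 Å for C4-S6 at the transition state of the methylene hydrogen path. The methyl hydrogen route shows lengths of 1.30 Å for H9-O2 and 1.32 Å for H9-C9 and 2.50 Å for C4-S6 at the transition state of the methyl hydrogen path.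

How far has each bond come? I need one definition for that: by bond order is meant the Wiberg bond order in the IAO basis, by charge the IAO charge, at B3LYP-D3(BJ)/def2-SVP. Now the hydrogen transfer on each path. At the transition state of the methylene hydrogen path, H8-C8 and H8-O2 are about equally far along. H9-C9 and H9-O2 are about equally far along at the transition state of the methyl hydrogen path. Where does each saddle point sit along its path? The transition state is central in both paths.

So where do the two barriers stand against each other? The barrier in electronic energy above the reactant at its lowest located minimum at ωB97M-V/def2-TZVP//B3LYP-D3(BJ)/def2-SVP in the gas phase of the methyl hydrogen path and that of the methylene hydrogen path lie 1.0 kcal/mol apart, which counts as about the same. The methylene hydrogen path and the methyl hydrogen path lie too close to name a winner.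

What do the two saddle points share? The two paths are about the same in the C4-S6 distance, the charge on C4, the charge on S6 and the charge on O2, all at the transition state. What differs between them? I go to the moving hydrogen and read H8 with a charge of 0.23 e at the transition state of the methylene hydrogen path, then H9 with a charge of 0.23 e at the transition state of the methyl hydrogen path. Then I go to the carbon that gave the hydrogen and read C8 with a charge of -0.30 e at the transition state of the methylene hydrogen path, against C9 with a charge of -0.43 e at the transition state of the methyl hydrogen path.

I turn to the end points of the two reactions. The reaction energy in electronic energy between the separate, relaxed molecules of the two sides at ωB97M-V/def2-TZVP//B3LYP-D3(BJ)/def2-SVP in the gas phase on the methyl hydrogen path, 18.4 kcal/mol, is higher than that on the methylene hydrogen path, 16.9 kcal/mol. One more pair of barriers remains. The barrier in electronic energy above the reactant at its lowest located minimum at B3LYP-D3(BJ)/def2-SVP in the gas phase on the methyl hydrogen path, 24.0 kcal/mol, is higher than that on the methylene hydrogen path, 21.6 kcal/mol.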